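Can you walk me through this step, `CCC(=O)[C:3]1=[CH:5][C:1](=O)[C@@H:7]1Cl>>CCC(=O)/[C:3]([CH:5]=[C:1]=O)=[CH:7]\Cl`, and tell me how high its barrier is?

On seeing these structures, the forecaster pictured a ring of four atoms that should open while C1 and C7 twist apart. As drawn, from left to right, this step is an electrocyclic ring opening of a cyclobutenone to a vinylketene. Let us read the drawing slowly. In the reactant, C1 carries the carbonyl oxygen, C7 carries the chlorine, C3 carries the propanoyl group, and C5 carries a hydrogen. C1-C7 is the bond that breaks. In the drawn product, C1-C5 rises to a double bond, C3-C7 rises to a double bond and C5-C3 drops to a single bond.

Now take the forecast piece by piece. The forecaster expected the chlorine on C7 to feed its lone pairs into the p orbital developing there, and that this would trim the barrier. It reasoned that the propanoyl group on C3 would have only a small effect on the climb. The forecaster reasoned from the barrier of the unsubstituted ring, and it judged that chlorine would take something off that figure. The forecaster argued that the opening should give a conjugated ketene and should release energy or come out close to even, which should place the transition state about midway along the path. The forecaster assumed that C1-C7 would start near a normal single-bond length and would reach a partial bond at the saddle point, short of full separation.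

Let us turn to the calculation, starting at the bond that breaks. Along the path, the optimised structures show a C1-C7 distance of 1.57 Å at the reactant end of the path and a C1-C7 distance of 2.09 Å at the transition state. The forecast of 2.12 Å for C1-C7 came out 0.03 Å too long, which counts as a hit.

To follow the ring bonds we need a convention: bond orders are Wiberg bond orders in the IAO basis and charges are IAO charges. The bond that breaks stands at C1-C7 with a bond order of 0.41 at the transition state. The other ring bonds show C1-C5 with a bond order of 1.31, C5-C3 with a bond order of 1.40 and C3-C7 with a bond order of 1.28. C1-C7 stands at 57% of its change in bond order. As to the look of the saddle point, the blind forecast that the transition state would be central holds: the transition state is central. At the carbonyl end, the calculation has C1 with a charge of 0.38 e at the reactant end of the path and C1 with a charge of 0.40 e at the transition state. At the chlorine end, the pair is C7 with a charge of -0.16 e at the reactant end of the path and C7 with a charge of -0.24 e at the transition state.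

Now for the energies. The level is B3LYP-D3(BJ)/def2-SVP in the gas phase and the energies are given in electronic energy, unless something else is named; a barrier is counted from the minimum at the reactant end of the path. The step as a whole comes to a reaction energy of -4.4 kcal/mol in electronic energy between the minima at the two ends of the path at B3LYP-D3(BJ)/def2-SVP in the gas phase. Then there is your question, the height of the climb. One figure is a barrier of 25.8 kcal/mol in electronic energy above the minimum at the reactant end of the path at M06-2X/6-31G(d)//B3LYP-D3(BJ)/def2-SVP in the gas phase. Beside it stands a barrier of 25.0 kcal/mol in electronic energy above the minimum at the reactant end of the path at M06-2X/6-311+G(d,p)//B3LYP-D3(BJ)/def2-SVP in the gas phase. Next comes a barrier of 23.0 kcal/mol in electronic energy above the minimum at the reactant end of the path at B3LYP/6-31G(d)//B3LYP-D3(BJ)/def2-SVP in the gas phase. Finally, the calculation arrives at a barrier of 22.0 kcal/mol in electronic energy above the minimum at the reactant end of the path at B3LYP-D3(BJ)/def2-SVP in the gas phase. The blind forecast of 27.0 kcal/mol for the barrier in electronic energy above the minimum at the reactant end of the path at B3LYP-D3(BJ)/def2-SVP in the gas phase came out 5.0 kcal/mol too high.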